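The bonds that have to break are named by the labels of the reaction `O=[S@:1]1[O:5][CH2:3][CH:8]=[CH:9][C@H:2]1c1ccc(Cl)cc1>>O=[S:1]=[O:5].Clc1ccc(/[CH:2]=[CH:9]/[CH:8]=[CH2:3])cc1`: C2-S1 and C3-O5. The step drawn here, read from left to right, is a retro-hetero-Diels-Alder loss of sulfur dioxide from a sultine to a diene. The sultine on the left is a six-membered ring of one sulfur, one oxygen and four carbon atoms. Its sulfur, S1, carries an exocyclic oxygen by a double bond and has C2 and O5 as its ring neighbours. O5 links S1 to the methylene carbon C3. C3 is attached to C8, and C8 is doubly bonded to C9, the alkene carbon joined to C2. C2 bears one hydrogen and a para-chlorophenyl group, and both C2 and S1 are drawn as stereocentres with a defined configuration. On the right stand two separate molecules. One is sulfur dioxide, built from S1, O5 and the exocyclic oxygen. The other is an open-chain diene with the para-chlorophenyl group on C2 and a terminal methylene at C3. No pair of atoms unbonded on the left is joined by a new sigma bond on the right. C2-C9 rises to a double bond, drawn with the para-chlorophenyl group and C8 trans across it. C8-C3 rises to a double bond, and C9-C8 drops to a single bond. O5-S1 rises to a double bond. A reaction energy is the difference between the separate, relaxed molecules of the two sides; electronic energies in the gas phase are used throughout; both levels are run on one set of geometries, from B3LYP-D3(BJ)/def2-SVP. This step's reaction energy reads 11.7 kcal/mol at B3LYP-D3(BJ)/def2-SVP and 0.4 kcal/mol at B3LYP-D3(BJ)/def2-TZVP: a shift of -11.3 kcal/mol. Among the 326 steps counted for this class, the median shift is -10.8 kcal/mol and eight of ten fall between -11.6 kcal/mol and -10.1 kcal/mol; this step, one of those counted, lies inside that span. For a further step in this class, take 10.8 kcal/mol off the value at B3LYP-D3(BJ)/def2-SVP, and the result estimates its reaction energy at B3LYP-D3(BJ)/def2-TZVP; the margin is 0.8 kcal/mol (how far the span above reaches from its median); the margin is on the shift between the two levels alone, not on how accurate either level is. For this step the rule yields 11.7 kcal/mol less 10.8 kcal/mol, that is 0.9 kcal/mol, where B3LYP-D3(BJ)/def2-TZVP gives 0.4 kcal/mol, 0.5 kcal/mol away, inside the margin.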